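`CO[B:1](OC)[CH2:7]/[CH:8]=[CH:2]/c1ccccn1`

Two methoxy groups sit on the boron atom B1, and a pyridine ring sits on C2, bonded through the ring carbon next to its nitrogen, in the reaction as drawn: `CO[B:1](OC)[CH2:7]/[CH:8]=[CH:2]/c1ccccn1>>CO[B:1](OC)[C@H:2](c1ccccn1)[CH:8]=[CH2:7]`. The step drawn here, read from left to right, is a 1,3-borotropic shift of an allylboron compound.

The reactant is a dimethyl boronic ester. Its boron atom B1 carries three substituents: the two methoxy oxygens and the methylene carbon C7. From C7 a chain of three carbons runs through C8 to C2. C7 bears two hydrogens and is joined to C8 by a single bond. C8 and C2 bear one hydrogen each and are joined by a double bond, drawn trans, with C7 on one side and the pyridine ring on the other. That ring has six ring atoms, one of them nitrogen, and it is attached to C2 by a single bond.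

Four bonds of the allyl unit change. B1-C2 forms and B1-C7 breaks in the same step. C7-C8 rises to a double bond, and C8-C2 drops to a single bond. Reactant and product are isomers: one molecule gives one molecule, and every atom is retained. The two methoxy groups, the pyridine ring and all the carbon-hydrogen bonds stand unchanged in both structures as drawn, and the ring nitrogen is bonded to boron in neither.

What is new in the product is the attachment of boron at C2 and the terminal alkene C8-C7, with C7 as its methylene end. C2 is now a stereocentre, drawn with one defined configuration, and bears B1, a hydrogen, the pyridine ring and C8. B1 again carries three substituents and no formal charge, with C2 in the place of C7.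

Counted from the reactant at its lowest located minimum; in this class one molecule passes through the saddle point; all at B3LYP-D3(BJ)/def2-SVP, geometries and harmonic frequencies too, as an ideal gas at 298.15 K and 1 atm. From electronic to Gibbs free energy a barrier adds three changes: zero-point energy, thermal enthalpy, and entropy times minus the temperature. A correction of +1.4 kcal/mol leads from 39.6 kcal/mol in electronic energy to 41.0 kcal/mol in free energy. One molecule keeps its translation and nearly all its rotation: the entropy term alone comes to +3.0 kcal/mol. 131 reactions of the class are counted: their median correction is +2.8 kcal/mol, and four of five run from +1.4 kcal/mol to +4.1 kcal/mol; here it lies at the lower end of that range. A margin of 1.4 kcal/mol around the electronic barrier plus 2.8 kcal/mol took in at least four in five of these reactions: keep it for a further reaction. This reaction's own sum, 42.4 kcal/mol, misses the computed 41.0 kcal/mol by 1.4 kcal/mol: inside the margin.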